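We start with the ring of five atoms in which the bonds change, and here it stands inside the whole reaction: `C1CC1[N+:5](=[CH2:8])[O-:9].CCOC[C:1]#[CH:7]>>CCOC[C:1]1=[CH:7][CH2:8][N:5](C2CC2)[O:9]1`. As drawn, from left to right, this step is a 1,3-dipolar cycloaddition of a nitrone to an alkyne. Let us walk round the ring on the board. C8 is the methylene end of the left-hand molecule, bonded to N5, and N5 carries O9 and a cyclopropyl group. On the right-hand molecule, C7 is the terminal alkyne carbon with its hydrogen, and C1 carries the ethoxymethyl group. Two bonds form: C8-C7 closes at one side of the ring and O9-C1 closes at the other. C8-N5 drops to a single bond. C7-C1 is drawn triple on the left and double in the product.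

So we have one saddle point to talk about, and some plain questions to put to it. How high is the barrier of this step? From which point on the path do we count it? With the geometries held fixed, how far does the number move from one level to the next?

We need a convention before we write anything down: the level is ωB97M-V/def2-TZVP//B3LYP-D3(BJ)/def2-SVP in the gas phase, the energies are given in electronic energy and a barrier is counted from the separated molecules, unless something else is named. With that agreed, the saddle point has a barrier of 11.6 kcal/mol above the separated molecules, in electronic energy at ωB97M-V/def2-TZVP//B3LYP-D3(BJ)/def2-SVP in the gas phase.

Now the starting point of the count. The two partners also form a complex, and that minimum offers us a second zero. Seen from there, the same saddle point has a barrier of 16.5 kcal/mol above the complex of the two partners, in electronic energy at ωB97M-V/def2-TZVP//B3LYP-D3(BJ)/def2-SVP in the gas phase. How far apart do the two zeros lie where the geometries were optimised? Counted from the complex of the two partners the barrier in electronic energy at B3LYP-D3(BJ)/def2-SVP in the gas phase is 6.2 kcal/mol higher than counted from the separated molecules. Keep basis-set superposition in mind: with a double-zeta basis, partners that sit close use each other's basis functions, so the complex and the saddle point both come out a few kcal/mol too low relative to the separated molecules.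

Let us leave the zero there and turn to the method behind the energy, keeping every structure as it is. On the geometries optimised at B3LYP-D3(BJ)/def2-SVP, the saddle point's and those of the minima on both sides, the barrier in electronic energy above the separated molecules in the gas phase comes to 6.7 kcal/mol at B3LYP-D3(BJ)/def2-SVP, 5.7 kcal/mol at B3LYP-D3(BJ)/6-31G(d), 11.3 kcal/mol at M06-2X/6-311+G(d,p), 9.1 kcal/mol at ωB97X-D/def2-SVP and 11.6 kcal/mol at ωB97M-V/def2-TZVP. We can also read two of these against the level that made the geometries. From B3LYP-D3(BJ)/def2-SVP to M06-2X/6-311+G(d,p)//B3LYP-D3(BJ)/def2-SVP the barrier, counted from the separated molecules, rises by 4.6 kcal/mol; both barriers are in electronic energy in the gas phase. Next to it on the board goes the other shift: from B3LYP-D3(BJ)/def2-SVP to ωB97X-D/def2-SVP//B3LYP-D3(BJ)/def2-SVP the barrier, counted from the separated molecules, rises by 2.4 kcal/mol; both barriers are in electronic energy in the gas phase.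

Where does the step lead? At the far end of the path the five-membered ring is closed, with C1 and C7 joined by the double bond as drawn. The step has a -44.7 kcal/mol reaction energy between the minima at the two ends of the path, in electronic energy at ωB97M-V/def2-TZVP//B3LYP-D3(BJ)/def2-SVP in the gas phase. The path also has a -42.8 kcal/mol reaction energy between the minima at the two ends of the path, in electronic energy at B3LYP-D3(BJ)/def2-SVP in the gas phase.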